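I start with the drawing: `c1ccc([N+:7](=[CH2:6])[O-:5])cc1.COC[C:3]#[CH:8]>>COC[C:3]1=[CH:8][CH2:6][N:7](c2ccccc2)[O:5]1`. N7 carries the phenyl ring and a formal positive charge. It is bonded to O5, which bears a formal negative charge, and double-bonded to C6, a bare methylene end. On the other partner, C8 is the terminal alkyne carbon with its hydrogen, and C3 carries the methoxymethyl group. Two bonds form: C6-C8 and O5-C3. C6-N7 drops to a single bond, and C3-C8 drops from a triple to a double bond. The product is drawn with a five-membered ring.

The step drawn here, read from left to right, is a 1,3-dipolar cycloaddition of a nitrone to an alkyne.

What barrier should these structures give? The forecaster reasoned that the phenyl group would delocalize the nitrone and raise the barrier slightly. The forecaster judged the methoxymethyl group to be essentially neutral. The forecaster thought the alkyne an unactivated partner. The forecaster expected some extra cost from bending the linear triple bond. For the reaction energy, the forecaster reasoned that two pi bonds would be traded for two sigma bonds. The forecaster expected a strongly exothermic step, with a normal double bond left in the ring.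

Now the energies. Unless something else is named, barriers are counted from the separated molecules and given in electronic energy, in the gas phase, at ωB97M-V/def2-TZVP//B3LYP-D3(BJ)/def2-SVP. The calculation gives an 8.0 kcal/mol barrier above the separated molecules, in electronic energy at ωB97M-V/def2-TZVP//B3LYP-D3(BJ)/def2-SVP in the gas phase. The blind forecast of 18.0 kcal/mol for the barrier in electronic energy above the separated molecules at ωB97M-V/def2-TZVP//B3LYP-D3(BJ)/def2-SVP in the gas phase proved 10.0 kcal/mol too high.

I go through the kinds of energy one at a time. Zero-point energy brings me to a 9.0 kcal/mol barrier above the separated molecules, in electronic energy with zero-point energy at ωB97M-V/def2-TZVP//B3LYP-D3(BJ)/def2-SVP in the gas phase. Next comes an 8.6 kcal/mol barrier above the separated molecules, in enthalpy at ωB97M-V/def2-TZVP//B3LYP-D3(BJ)/def2-SVP in the gas phase. I commit to a 21.2 kcal/mol barrier above the separated molecules, in free energy (harmonic, 1 atm) at ωB97M-V/def2-TZVP//B3LYP-D3(BJ)/def2-SVP in the gas phase.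

The treatment of low modes after Grimme places each vibration's entropy between that of a harmonic oscillator and that of a free rotor, the softer vibration sitting closer to the rotor, while zero-point energy and enthalpy stay harmonic. With it I write a 22.3 kcal/mol barrier above the separated molecules, in free energy (low modes after Grimme, 1 atm) at ωB97M-V/def2-TZVP//B3LYP-D3(BJ)/def2-SVP in the gas phase.

The standard state is my last switch. I note a 19.3 kcal/mol barrier above the separated molecules, in free energy (harmonic, 1 M) at ωB97M-V/def2-TZVP//B3LYP-D3(BJ)/def2-SVP in the gas phase. Beside it I put a 20.4 kcal/mol barrier above the separated molecules, in free energy (low modes after Grimme, 1 M) at ωB97M-V/def2-TZVP//B3LYP-D3(BJ)/def2-SVP in the gas phase.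

Now the zero. Two partners give me two places to start: the separated molecules or their complex. Counted from the complex of the two partners the barrier in electronic energy at B3LYP-D3(BJ)/def2-SVP in the gas phase is 6.7 kcal/mol higher than counted from the separated molecules. Keep basis-set superposition in mind: with a double-zeta basis, partners that sit close use each other's basis functions, so the complex and the saddle point both come out a few kcal/mol too low relative to the separated molecules. I take the complex as my zero now. From there I count a 13.3 kcal/mol barrier above the complex of the two partners, in electronic energy at ωB97M-V/def2-TZVP//B3LYP-D3(BJ)/def2-SVP in the gas phase. The same zero carries a 16.7 kcal/mol barrier above the complex of the two partners, in free energy (harmonic, 1 M) at ωB97M-V/def2-TZVP//B3LYP-D3(BJ)/def2-SVP in the gas phase.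

Last, where the step leads. The path ends with a -49.7 kcal/mol reaction energy between the minima at the two ends of the path, in electronic energy at ωB97M-V/def2-TZVP//B3LYP-D3(BJ)/def2-SVP in the gas phase. I also note a -49.9 kcal/mol reaction energy between the minima at the two ends of the path, in electronic energy at B3LYP-D3(BJ)/def2-SVP in the gas phase. The two sides show a -55.0 kcal/mol reaction energy between the separate, relaxed molecules of the two sides, in electronic energy at ωB97M-V/def2-TZVP//B3LYP-D3(BJ)/def2-SVP in the gas phase. The blind forecast of -38.0 kcal/mol for the reaction energy in electronic energy between the separate, relaxed molecules of the two sides at ωB97M-V/def2-TZVP//B3LYP-D3(BJ)/def2-SVP in the gas phase proved 17.0 kcal/mol too high.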